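How far along is the new bond at the saddle point of the step below, and how high does that point lie? The step as drawn is `CC(=O)OC[C:3](=[CH2:9])[N-:4][N+:8]#[C:2]C>>CC(=O)OC[C:3]1=[N:4][N:8]=[C:2](C)[CH2:9]1`. As drawn, from left to right, this step is a 1,5-electrocyclisation of an N-vinyl nitrile imine. The open chain runs from the methylene end C9 through C3, N4 and N8 to C2. C2 carries a methyl group, and C3 carries a methylene group bearing an acetate ester. In the drawing, N4 has a negative formal charge and N8 a positive one. One bond forms, C2-C9. The drawn product holds a five-membered ring. C3-C9 drops to a single bond, N4-C3 rises to a double bond, and C2-N8 drops to a double bond. N4-N8 is drawn single on both sides.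

Do the two ends that must meet differ in charge, and does that difference change on the way? Charges are IAO charges and bond orders are Wiberg bond orders in the IAO basis, at B3LYP-D3(BJ)/def2-SVP. The calculation assigns C2 with a charge of 0.02 e at the reactant end of the path and C9 with a charge of -0.36 e. The saddle point carries C2 with a charge of 0.08 e at the transition state and C9 with a charge of -0.38 e.

How close are the two ends at that point? The optimised structure has C2-C9 at 2.42 Å and a single imaginary frequency of 441i cm-1, and the closed ring has C2-C9 at 1.50 Å at the product end of the path. The same saddle point shows C2-C9 with a bond order of 0.33 at the transition state, and C2-C9 has covered 26% of the way to its product bond order. Around the chain stand N4-C3 with a bond order of 1.33, C3-C9 with a bond order of 1.53 and N4-N8 with a bond order of 1.32. The bond between C2 and N8 shows C2-N8 with a bond order of 2.08. The saddle point is early, and the path has a single stage.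

What remains is the energy. Unless something else is named, an energy here is an electronic energy at ωB97M-V/def2-TZVP on geometries from B3LYP-D3(BJ)/def2-SVP in the gas phase, and a barrier is counted from the reactant at its lowest located minimum. The ring closure has a barrier in electronic energy above the reactant at its lowest located minimum at ωB97M-V/def2-TZVP//B3LYP-D3(BJ)/def2-SVP in the gas phase that comes to 14.7 kcal/mol. The step ends with a reaction energy of -50.5 kcal/mol in electronic energy between the separate, relaxed molecules of the two sides at ωB97M-V/def2-TZVP//B3LYP-D3(BJ)/def2-SVP in the gas phase.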